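`[CoH:5]<-1(<-[CH:1](Cc2cc(NC(=O)C3CC3)ccc2OCC=C)=[CH2:2]1)(<-[C-]#[O+])(<-[C-:3]#[O+])<-[P:4](C)(C)C`

I start next to the metal: the hydride H5 and the alkene C1-C2 both sit on Co5, among its other ligands. The step reads `[CoH:5]<-1(<-[CH:1](Cc2cc(NC(=O)C3CC3)ccc2OCC=C)=[CH2:2]1)(<-[C-]#[O+])(<-[C-:3]#[O+])<-[P:4](C)(C)C>>[Co:5]([C@H:1](Cc1c(ccc(c1)NC(=O)C1CC1)OCC=C)[CH3:2])(<-[P:4](C)(C)C)(<-[C-]#[O+])<-[C-:3]#[O+]`. Arrows in the drawing mark ligand atoms that lend electrons to the metal, and neighbouring carbons with arrows are held side-on as one unit. At the start Co5 carries trimethylphosphine and two carbon monoxide ligands. C1 carries a benzyl group, and its ring holds an allyl ether and a cyclopropane amide. C2 is the terminal methylene of the bound alkene. I leave the ring aside for now and look at the atoms that move. The drawing shows an insertion of an alkene into a cobalt-hydrogen bond that gives the branched alkyl. C2-H5 forms, and Co5-H5 and Co5-C2 pass into an agostic contact. Both energies and geometries rest on OrbMol v2, a neural network potential; OrbMol v2 aims to copy ωB97M-V/def2-TZVPD, and a small network taught at that level on similar steps corrected geometries and energies alike.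

Now I ask what the drawing leaves open. Which spin state do I take? The complex was treated as a singlet throughout. Which arrangements of the ligands enter? One arrangement of the ligands was computed. The allyl end holds an alkene too; does it get a turn? No other reactive group of the molecule was tested. How does the bound alkene lie against Co5-H5? The alkene starts turned across the bond from Co5 to H5 and must line up on the way. Does P4 wander around the metal? On Co5, P4 starts beside H5, and at the end it still stands beside H5. What does the drawing of the product leave out? At the end H5 and C2 are held by Co5 in an agostic contact that is not drawn. Do I count the zero-point energy? Zero-point energy is missing from the electronic energies, while a hydrogen moves in this step.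

I follow the shape now, and I watch the moving hydrogen first. In the first minimum Co5-H5 is 1.47 Å, at the saddle point 1.51 Å, in the second minimum 1.76 Å. At the transition state C2-H5 is 1.62 Å, in the second minimum 1.16 Å. At the transition state the angle C1-Co5-H5 comes to 87°. Next I take the carbons of the alkene. Co5-C2 is 2.05 Å in the first minimum, 2.10 Å at the saddle and 2.20 Å in the second minimum. Co5-C1 is 2.07 Å at the saddle point and 1.95 Å in the second minimum. C1-C2 moves from 1.40 Å through 1.41 Å at the saddle point to 1.50 Å. Then I check the carbonyl at C3, which stays on the metal throughout. Co5-C3 runs from 1.80 Å in the first minimum to 1.76 Å at the transition state and to 1.74 Å in the second minimum.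

Last come the energies. The measure is gas-phase electronic energy, from the first minimum. I get a 12.0 kcal/mol barrier. The path began from a single starting conformer. The second minimum has a barrier that comes to 8.1 kcal/mol for the way back. The step ends 3.9 kcal/mol above its start. The drawing fixed which carbon ends on cobalt, and the calculation did not choose it.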